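`C/[N:3]=[N+:7](\C)[N-:4]C(=O)C(F)(F)F.COC(=O)[CH:5]=[CH2:8]`

Notes to self, azimine step. The ring of reacting atoms at the saddle point has five members, N3, N7, N4, C8 and C5, and the step as drawn is `C/[N:3]=[N+:7](\C)[N-:4]C(=O)C(F)(F)F.COC(=O)[CH:5]=[CH2:8]>>COC(=O)[C@H:5]1[N:3](C)[N:7](C)[N:4](C(=O)C(F)(F)F)[CH2:8]1`.

The step drawn here, read from left to right, is a 1,3-dipolar cycloaddition of an azimine to an alkene.

Take the azimine, `C/[N:3]=[N+:7](\C)[N-:4]C(=O)C(F)(F)F`, atom by atom. Its three nitrogens form a chain running N3, N7, N4. N3 is an end of that chain: it carries a methyl group and is drawn double-bonded to N7. N7 is the middle atom: it carries the second methyl group and the formal plus charge. N4 is the other end: it carries the formal minus charge and a trifluoroacetyl group. That puts a carbonyl carbon directly on N4, with the trifluoromethyl group attached to that carbonyl carbon.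

The alkene is methyl acrylate, `COC(=O)[CH:5]=[CH2:8]`. C5 bears one hydrogen and the ester group, with the ester carbonyl carbon directly on C5. C8 is the methylene end, with two hydrogens and no other group.

Now the bond changes. Two bonds form. N3-C5 joins the methyl-bearing end of the nitrogen chain to the ester-bearing carbon. N4-C8 joins the trifluoroacetyl-bearing end of the chain to the methylene end. N3-N7 drops to a single bond. C5-C8 drops to a single bond. N7-N4 is drawn single on both sides of the arrow, so the drawings give it no change. No bond is drawn as breaking.

The product is `COC(=O)[C@H:5]1[N:3](C)[N:7](C)[N:4](C(=O)C(F)(F)F)[CH2:8]1`. Walking round its ring from C5, the atoms run N3, N7, N4, C8 and back to C5. All three nitrogens are neutral as drawn, and each still has its original group: a methyl group on N3, a methyl group on N7, the trifluoroacetyl group on N4. N7 has the same three neighbours on both sides of the arrow. C5 still has its ester group and is a stereocentre as drawn, and C8 is now a ring methylene.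

The transition state is exo, with the ester carbonyl group s-trans to the C5-C8 double bond.

Counted from the complex of the two partners, the energies are electronic, at B3LYP-D3(BJ)/def2-SVP in the gas phase; how far a bond has come is measured by the share made of its change in Wiberg bond order from end to end of the path. The step has a barrier of 10.5 kcal/mol and a reaction energy of -27.6 kcal/mol. The saddle point in numbers: N3-C5 2.17 Å (bond order 0.36) and N4-C8 2.02 Å (bond order 0.43). On the mean the two forming bonds have come 40% of their way at the saddle point; the 45 steps of its class computed alike show a median of 39%, eight of ten between 35% and 41%: this step lies at the upper edge of that span, within a point of its end. These steps split at their median reaction energy, -26.9 kcal/mol: the more downhill half has its saddle points at a median of 38%, the other half at 40%: in this class the bonds have come less far at the saddle points of the more downhill steps; this step is of the more downhill half. Beside two other classes computed alike, from the most downhill on, each with its median reaction energy and the median of how far the bonds have come at its saddle points: a Curtius rearrangement, 165 steps: -47.7 kcal/mol, 35%; this step's class, 45 steps: -26.9 kcal/mol, 39%; a 1,5-electrocyclisation of a vinyldiazo compound to a 3H-pyrazole, 58 steps: -2.4 kcal/mol, 41%. On a next step of this step's class allow for 4 points to either side of the class's median: eight of ten or more of its steps lie within that; less far the more downhill that next step is. At the more reliable ωB97M-V/def2-TZVP the median reaction energy for the Curtius rearrangement would be about -56 kcal/mol in place of -47.7 kcal/mol. At ωB97M-V/def2-TZVP the median reaction energy for the 1,5-electrocyclisation of a vinyldiazo compound to a 3H-pyrazole would be about -9 kcal/mol in place of -2.4 kcal/mol.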